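For the reaction `N#C[C@@H:1]1[C:8](=O)[CH:7]=[C:2]1c1ccco1>>N#C/[CH:1]=[C:2](\c1ccco1)[CH:7]=[C:8]=O`, which bonds change between which labelled atoms, and how large is its barrier?

The reactant is built on a four-membered ring of C1, C8, C7 and C2. C1 carries a cyano group and one hydrogen, and it is the one stereocentre of the molecule as drawn. On one side of C1 stands C8, a carbonyl carbon that bears its doubly bonded oxygen and no other substituent. On the other side of C1 stands C2, which carries a furan ring, attached through the ring carbon next to the furan oxygen. C7 carries one hydrogen and is doubly bonded to C2, so the four-membered ring holds one carbon-carbon double bond as well as the carbonyl carbon.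

As drawn, from left to right, this step is an electrocyclic ring opening of a cyclobutenone to a vinylketene.

The bond that breaks is C8-C1, the ring bond between the carbonyl carbon and the carbon bearing the cyano group. No bond forms, so the four-membered ring is lost and its four carbons remain as an open chain in the sequence C1, C2, C7, C8. The other three ring bonds change their order. C8-C7 rises to a double bond. C2-C1 rises to a double bond. C7-C2 drops to a single bond.

What is new in the product `N#C/[CH:1]=[C:2](/[CH:7]=[C:8]=O)c1ccco1` is the ketene unit at the end of the chain: C8 now bears two double bonds, one to C7 and one to its oxygen. C1 now bears the cyano group, its hydrogen and a double bond to C2, and it is no longer a stereocentre. Across that double bond the drawing places the cyano group on the same side as the furan ring.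

Both barriers count from the minimum at the reactant end of the path, at B3LYP-D3(BJ)/def2-SVP, with geometries and harmonic frequencies of that level, as an ideal gas at 298.15 K and 1 atm; in this class one molecule passes through the saddle point. Added here are the changes in zero-point energy and thermal enthalpy and the entropy term, which is minus the temperature times the change in entropy. 16.6 kcal/mol in electronic energy, 15.3 kcal/mol in free energy: a correction of -1.3 kcal/mol. 96 reactions counted for the class: a median correction of -1.4 kcal/mol, four in five between -2.0 kcal/mol and -1.0 kcal/mol; here it lies inside that range. Among these reactions a correction of -1.4 kcal/mol brought the electronic barrier to the one in free energy, within a margin of 0.6 kcal/mol, in at least four cases in five. Here: 16.6 kcal/mol less 1.4 kcal/mol leaves 15.2 kcal/mol, against 15.3 kcal/mol computed: 0.1 kcal/mol apart, inside the margin.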